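`CN(C)C(=O)C[CH2:3][C:6](=O)[N:9]=[N+:1]=[N-:5]>>CN(C)C(=O)C[CH2:3][N:9]=[C:6]=O.[N:1]#[N:5]`

`O=[C:6]([N:9]=[N+:1]=[N-:5])[CH2:3]CCc1ccccc1>>[N:5]#[N:1].O=[C:6]=[N:9][CH2:3]CCc1ccccc1`

Taken from left to right as drawn, each of the two reactions is a Curtius rearrangement.

The single change between the two structures is one group: the dimethylcarbamoyl member carries a dimethylcarbamoyl group where the benzyl member carries a benzyl group. On the left-hand side of each reaction stands one molecule, an acyl azide: the carbonyl carbon C6 is bonded to the methylene carbon C3 and to N9, and N9 is the inner nitrogen of the azide chain N9, N1, N5. On the right-hand side stand two molecules, an isocyanate and dinitrogen. In both reactions the right-hand side has a new bond, C3-N9, which the left-hand side lacks. C3-C6 is gone, and N9-N1 is gone. C6-N9 rises to a double bond, and N1-N5 rises to a triple bond. N1 and N5 make up the dinitrogen molecule, while the isocyanate holds the row C3, N9, C6, with C6 at the end of the chain. The changed group sits on no atom whose bonds change, and on no neighbour of C6 or N9 on the left-hand side. On both sides it is attached to an unlabelled methylene carbon bonded to C3.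

Both reaction energies are defined alike: the difference between the separate, relaxed molecules of the two sides, with the left-hand side subtracted; structures are not part of the comparison: reactants and products are those of B3LYP-D3(BJ)/def2-SVP, and so are the harmonic frequencies; a difference of 1.0 kcal/mol or less is too close to call; above that, the lower reaction energy is the more negative or less positive one; neither the level nor the medium changes: each number is a reaction energy at B3LYP-D3(BJ)/def2-SVP in the gas phase; the conditions behind a free energy are an ideal gas at 1 atm for each molecule, and 298.15 K; two product molecules have more free motion than the one reactant had, and only the free energy counts that gain of entropy.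

For the reaction energy in electronic energy the calculation returns -42.4 kcal/mol for the dimethylcarbamoyl member and -43.3 kcal/mol for the benzyl member: too close to call, the difference being 0.9 kcal/mol.

In free energy the reaction energy of the dimethylcarbamoyl member is -54.5 kcal/mol and that of the benzyl member -56.0 kcal/mol: the benzyl member is lower in reaction energy by 1.5 kcal/mol.

The benzyl member's reaction energy less the dimethylcarbamoyl member's equals the energy of an exchange on paper, in which the benzyl member's reaction runs forwards and the dimethylcarbamoyl member's backwards.

On going from electronic energy to free energy the reaction energy of the dimethylcarbamoyl member shifts by -12.1 kcal/mol, the one of the benzyl member by -12.7 kcal/mol; the difference reads -0.9 kcal/mol in electronic energy and -1.5 kcal/mol in free energy and so changes by 0.6 kcal/mol.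

The count for this class covers 297 pairs built from 203 reactions: a pair's difference changes by a median of 0.4 kcal/mol, against 12.7 kcal/mol for a reaction energy alone, both as sizes; in eight pairs out of ten the change is 0.8 kcal/mol or less; a lower member can be named in electronic energy in 148 pairs: in free energy the same member is lower in 126, the other in none, and the call is too close in 22; the pairs counted for the class include this pair.

Given a further pair from this class, estimate the difference in free energy by the one in electronic energy; eight times out of ten the two lie within 0.8 kcal/mol; the ranking is kept in 126 of 148 ranked pairs; one reaction energy alone shifts by 12.7 kcal/mol in the median, at least double the 0.4 kcal/mol of a difference; what is measured is the change of the kind of energy, not the error of the harmonic treatment.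

Carried over unchanged, this pair's difference would be off by 0.6 kcal/mol, within the 0.8 kcal/mol allowed; in electronic energy no lower member can be named, while in free energy the benzyl member lies lower.

How often such an estimate holds was counted on some computed cases of the class; for further cases it may hold less often.

On the same geometries the more reliable ωB97M-V/def2-TZVP gives electronic reaction energies of -51.5 kcal/mol for the dimethylcarbamoyl member and -52.6 kcal/mol for the benzyl member.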